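Let us begin with what the forecaster has in front of it: the structures, the bonds that change, the level, the medium and the question. What it lacks is every number of the calculation. On the board we draw the step as `CC[C:4]1=[CH:6][CH:8]=[CH:7][C@@H:1]1[SiH:5](C)C>>CC[C@@:4]1([SiH:5](C)C)[CH:6]=[CH:8][CH:7]=[CH:1]1`. As drawn, from left to right, this step is a [1,5]-sigmatropic shift of a silyl group around a cyclopentadiene ring. We have a five-membered carbon ring with one ethyl group and one dimethylsilyl group on it. C4 carries the ethyl group, while C1 carries a hydrogen and the silicon, and these two carbons are neighbours. Reading across the arrow, Si5-C4 forms and Si5-C1 breaks. C1-C7 and C6-C8 each rise to a double bond, and C4-C6 and C8-C7 each drop to a single bond.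

Now we follow the forecaster's thinking with only this drawing to go on. The forecaster reasoned that a large silicon atom with long polarisable bonds could bridge two ring carbons comfortably. It expected this walk to cost far less than the same shift of hydrogen or carbon. The product would put the ethyl and silyl groups on one quaternary carbon and would take the alkyl group off a double bond. The forecaster argued that this should add a small upward adjustment to the barrier. The forecaster pictured the silicon over the midpoint between C1 and C4, with both partial bonds stretched past a normal single bond. The forecaster reasoned that a slightly uphill step and a more substituted receiving carbon should leave the breaking bond marginally shorter than the forming one, though the first of these reasons was mistaken, since an uphill step by itself favours a later transition state with a longer breaking bond. The forecaster concluded that the transition state would be central.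

Now we turn to the calculation and the saddle point it locates. That structure carries a single imaginary frequency of 289i cm-1, and the path runs in one stage. We take the departing bond to begin with, and the calculation has Si5-C1 measuring 1.93 Å at the reactant end of the path. The saddle point then has Si5-C1 measuring 2.17 Å at the transition state; the forecast of 2.28 Å for Si5-C1 was 0.11 Å too long, which counts as a hit. On the receiving side the saddle point has Si5-C4 measuring 2.20 Å; the forecast of 2.33 Å for Si5-C4 was 0.13 Å too long, which counts as a hit. The optimised product has Si5-C4 measuring 1.95 Å at the product end of the path. Setting the two partial bonds side by side on the board, Si5-C4 at the transition state, 2.20 Å, and Si5-C1, 2.17 Å, are about the same. Turning to the vibration itself, of the stretching of the two forming and breaking bonds in the imaginary mode, Si5-C1 makes up 54%.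

Next we ask how far each bond has come, and charges are IAO charges and bond orders are Wiberg bond orders in the IAO basis, at B3LYP-D3(BJ)/def2-SVP. For the two bonds to silicon we write down a bond order of 0.38 for Si5-C4 at the transition state and a bond order of 0.41 for Si5-C1. Around the ring, the same structure has a bond order of 1.34 for C1-C7 and a bond order of 1.43 for C6-C8. Beside those we put a bond order of 1.33 for C4-C6 and a bond order of 1.45 for C8-C7. As for progress, Si5-C4 stands at 49% of its change in bond order, and Si5-C1 stands at 50% of its change in bond order. The calculation assigns a synchronicity of 0.99 at the transition state. That brings us to the overall look of the saddle point: the blind forecast that the transition state would be central holds: the saddle point is central.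

What about the charges on the three atoms at the heart of the shift? For the migrating atom we have Si5 with a charge of 0.97 e at the reactant end of the path and Si5 with a charge of 0.99 e at the transition state. Its old partner shows C1 with a charge of -0.36 e at the reactant end of the path and C1 with a charge of -0.25 e at the transition state. Its new partner shows C4 with a charge of 0.00 e at the reactant end of the path and C4 with a charge of -0.08 e at the transition state.

We come to the energies now, and what follows is enthalpy at ωB97M-V/def2-TZVP on geometries from B3LYP-D3(BJ)/def2-SVP in the gas phase wherever nothing else is named, with each barrier counted from the reactant at its lowest located minimum. Setting the two ends of the step against each other, we write down a reaction energy of 3.2 kcal/mol in enthalpy between the separate, relaxed molecules of the two sides at ωB97M-V/def2-TZVP//B3LYP-D3(BJ)/def2-SVP in the gas phase. Two continuum checks come next. Going from the gas phase to the SMD (solvation model based on density) continuum model of acetonitrile at B3LYP-D3(BJ)/def2-SVP, in electronic energy, moves the barrier, counted from the reactant at its lowest located minimum, by 0.2 kcal/mol, which counts as about the same. Alongside it, going from the gas phase to the SMD (solvation model based on density) continuum model of toluene at B3LYP-D3(BJ)/def2-SVP, in electronic energy, moves the barrier, counted from the reactant at its lowest located minimum, by 0.0 kcal/mol, which counts as about the same. Now for the climb itself: on the geometries optimised at B3LYP-D3(BJ)/def2-SVP, the saddle point's and those of the minima on both sides, the barrier in enthalpy above the reactant at its lowest located minimum in the gas phase comes to 14.9 kcal/mol at B3LYP-D3(BJ)/def2-SVP, 15.1 kcal/mol at B3LYP-D3(BJ)/def2-TZVP, 12.3 kcal/mol at PBE0-D3(BJ)/def2-TZVP, 15.5 kcal/mol at ωB97X-D/6-311+G(d,p) and 13.4 kcal/mol at ωB97M-V/def2-TZVP. The blind forecast of 17.0 kcal/mol for the barrier in enthalpy above the reactant at its lowest located minimum at ωB97M-V/def2-TZVP//B3LYP-D3(BJ)/def2-SVP in the gas phase was 3.6 kcal/mol too high.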